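Start with the drawings, and look at what hangs on the reacting atoms. The first member is `C[C:6](=O)[NH:5][CH2:4][CH2:9][CH3:8]`. C6 is the carbonyl carbon: it carries the oxygen, the nitrogen N5 and a methyl group. From N5 a chain of three carbons runs out through C4 and C9 to C8, and C8 holds the hydrogen H8. The second member is `O=[CH:6][NH:5][CH2:4][CH2:9][CH3:8]`, and you will find one thing altered: C6 carries a hydrogen where the methyl group stood.

What has to happen? The step reads `C[C:6](=O)[NH:5][CH2:4][CH2:9][CH3:8]>>[CH2:8]=[CH2:9].[NH:5]=[CH2:4].C[CH:6]=O`. C6-H8 forms, while C8-H8, C9-C4 and N5-C6 each break. The reacting atoms make a ring of six at the transition state. Where does the varied group sit? It sits directly on C6, an atom that takes on one bond and gives up another.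

What would you guess from the structures alone? The forecaster reasoned that C6 has to accept H8 along with its bonding pair. It reasoned that a methyl group should feed electron density to the carbonyl carbon and should leave it a poorer acceptor. The forecaster thought that the methyl group would help the transition state less than it helps either end of the path. It therefore expected the hydrogen member to climb less, and it expected the gap to be small.

Now you need energies, and energies are given in electronic energy at ωB97M-V/def2-TZVP//B3LYP-D3(BJ)/def2-SVP in the gas phase, unless something else is named, and a barrier is counted from the minimum at the reactant end of the path. At this level of theory the barrier of the methyl member lies 1.1 kcal/mol above that of the hydrogen member. On the direction, the forecast that the hydrogen member would have the lower barrier holds: the barrier for the hydrogen member, 95.8 kcal/mol, is lower than that for the methyl member, 96.9 kcal/mol. On the size, the forecast of 2.0 kcal/mol for the gap by which the hydrogen member would lie below the other came out 0.9 kcal/mol too large, which counts as a hit.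

Next, look inside each transition state. A word on the measure: the bond orders are of Wiberg's kind, in the IAO basis, at B3LYP-D3(BJ)/def2-SVP. The group stands on C6. Ask about its two bonds. In the calculation at the transition state of the methyl member, N5-C6 is less advanced than C6-H8, and C6-H8 is further along than N5-C6 at the transition state of the hydrogen member. How far has the amide bond come? At this level N5-C6 has made 36% of its change in bond order at the transition state of the methyl member, and N5-C6 has made 36% of its change in bond order at the transition state of the hydrogen member. Then the two bonds of the chain: the calculation finds that C8-H8 and C9-C4 are about equally far along at the transition state of the methyl member, and that C8-H8 and C9-C4 are about equally far along at the transition state of the hydrogen member. Setting the members side by side, the calculation finds that the two members are about the same in the mean share of their change in bond order that the four forming and breaking bonds have made, the share of its change in bond order that C6-H8 has made, the share of its change in bond order that C8-H8 has made, the share of its change in bond order that C9-C4 has made, the share of its change in bond order that N5-C6 has made and the synchronicity, all at the transition state. As for the place on the path, at this level the transition state is late in both members.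

Where does the step end? By this calculation the reaction energy in electronic energy between the minima at the two ends of the path at ωB97M-V/def2-TZVP//B3LYP-D3(BJ)/def2-SVP in the gas phase for the hydrogen member, 67.1 kcal/mol, is higher than that for the methyl member, 64.3 kcal/mol. Does the reaction energy go along with the barrier here?

In this pair the lower barrier at ωB97M-V/def2-TZVP goes with the higher reaction energy between the minima at the two ends of the path.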